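What does this bicyclic compound become when it sheds carbon dioxide, and which bonds change on the way?

Begin with the drawing, `COC(=O)[C:3]1=[CH:4][C@H:2]2C[C@@](C)([N+](=O)[O-])[C@@H:5]1[O:8][C:9]2=O>>COC(=O)[C:3]1=[CH:5][C@](C)([N+](=O)[O-])C[CH:2]=[CH:4]1.O=[C:9]=[O:8]`, and with the groups at its reacting atoms: C3 bears the methyl ester group, and C5 stands next to a ring carbon that carries a methyl group and a nitro group. The step drawn here, read from left to right, is a retro-Diels-Alder loss of carbon dioxide from the bicyclic adduct of a 2-pyrone and an alkene.

The reactant, `COC(=O)[C:3]1=[CH:4][C@H:2]2C[C@@](C)([N+](=O)[O-])[C@@H:5]1[O:8][C:9]2=O`, contains a six-membered carbon ring made up of C3, C4, C2, a methylene carbon, the carbon with the methyl and nitro groups, and C5. C3 and C4 share the one carbon-carbon double bond of that ring. C2 and C5 each bear one hydrogen, and a bridge of two atoms links them: C5 is bonded to O8, O8 to C9, and C9 to C2. The bridge is a lactone, with a doubly bonded oxygen on C9.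

Now take the changes one at a time. C2-C9 breaks, and C5-O8 breaks. C9 departs with O8 and its doubly bonded oxygen as `O=[C:9]=[O:8]`, and in that molecule O8-C9 rises to a double bond. Within the carbon ring, C2-C4 rises to a double bond, C3-C5 rises to a double bond, and C4-C3 drops to a single bond. The ring product, `COC(=O)C1=C[C@](C)([N+](=O)[O-])CC=C1`, is a cyclohexadiene.

Every barrier here is an electronic energy at B3LYP-D3(BJ)/def2-SVP; a solvent model enters by single points alone, on the geometries optimised in the gas phase; a barrier is counted from the reactant at its lowest located minimum. The barrier of this step is 32.6 kcal/mol in a conductor-like polarizable continuum model of acetonitrile, 32.8 kcal/mol in the SMD (solvation model based on density) continuum model of acetonitrile, a shift of +0.2 kcal/mol with the change of model. In the class as counted, 400 steps, the median shift of the barrier is +0.3 kcal/mol; eight of ten lie between +0.1 kcal/mol and +0.4 kcal/mol; this step belongs to those counted and lies within that span. If a further step of this class is in question, add 0.3 kcal/mol to the value in the conductor-like model of acetonitrile, and the result estimates that step's barrier in the SMD model of acetonitrile; that estimate has a margin of 0.2 kcal/mol, the farthest that the span runs from its median; what the margin covers is the shift's spread among the counted steps, not a model's error; the margin of this class is larger than half of its median shift (0.2 kcal/mol against 0.3 kcal/mol): in eight of ten counted steps the barrier shifts the same way, by +0.1 kcal/mol at one end and +0.4 kcal/mol at the other. Worked through for this step, 32.6 kcal/mol plus 0.3 kcal/mol equals 32.9 kcal/mol, and the calculation in the SMD model of acetonitrile has 32.8 kcal/mol, a distance of 0.1 kcal/mol, inside the margin; without the 0.3 kcal/mol of the rule the gap is 0.2 kcal/mol. On the same geometries the more reliable ωB97M-V/def2-TZVP puts this step's gas-phase barrier 7.2 kcal/mol higher than B3LYP-D3(BJ)/def2-SVP does.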